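In `C=C(C)[C:9](=[O:4])[CH:7](N)[NH:8]C` the carbonyl carbon C9 carries the oxygen O4, an isopropenyl group and the carbon C7. C7 in turn bears one hydrogen, a free amino group and the methylamino nitrogen N8. The product `C=C(C)[C:9]1([NH:8]C)[O:4][CH:7]1N` holds a three-membered ring made of C9, O4 and C7, and the methylamino group now sits on C9, while the free amino group stays on C7.

Reading one drawing against the other names the bonds. N8-C9 forms. C7-O4 forms and closes the small ring. C7-N8 breaks. C9-O4, drawn double in the reactant, drops to a single bond. The reacting atoms C9, O4, C7 and N8 make up a ring of four atoms at the transition state.

Three questions are open. Where on the path does the transition state lie? What does the molecule look like there? And does the ring closure by oxygen go along with the shift of nitrogen, or do these events come one after the other?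

Two conventions are needed to follow the path. For the energies, energies are given in electronic energy at B3LYP-D3(BJ)/def2-SVP in the gas phase, unless something else is named, and a barrier is counted from the minimum at the reactant end of the path. For the bonds, bond orders are Wiberg bond orders in the IAO basis.

Where is the top of the climb? In the calculation the transition state lies at 43% of the stretch of the path in which the bonds change.

What is there to look at in the molecule at that place? The nitrogen N8 stands between its old partner C7 and its new partner C9, and the oxygen O4 faces C7 along one side of the ring of four. The computed path shows that at 43% of the stretch of the path in which the bonds change the electronic energy at B3LYP-D3(BJ)/def2-SVP in the gas phase is 52.0 kcal/mol above the minimum at the reactant end of the path, with N8-C9 at 1.57 Å (bond order 0.76), C7-O4 at 2.32 Å (0.14), C7-N8 at 2.10 Å (0.32).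

How high is this? The step has a 52.0 kcal/mol barrier in electronic energy above the minimum at the reactant end of the path at B3LYP-D3(BJ)/def2-SVP in the gas phase. A single-point energy on the same geometries yields a 51.7 kcal/mol barrier in electronic energy above the minimum at the reactant end of the path at ωB97M-V/def2-TZVP//B3LYP-D3(BJ)/def2-SVP in the gas phase.

The next thing to watch is the distance between O4 and C7, the contact that has to become the third side of the small ring, beside what remains between C7 and the nitrogen. On the product side of the summit, at 75% of the stretch of the path in which the bonds change the electronic energy at B3LYP-D3(BJ)/def2-SVP in the gas phase is 42.5 kcal/mol above the minimum at the reactant end of the path, with N8-C9 at 1.48 Å (bond order 0.93), C7-O4 at 2.00 Å (0.46), C7-N8 at 2.38 Å (0.06).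

What is the sequence of the nitrogen's arrival at C9 and the oxygen's closure onto C7? By the bond orders followed from end to end, along the path N8-C9 changes before C7-O4.

And how does the loss of the old bond at C7 stand relative to the same closure? The answer of the calculation is that along the path C7-N8 changes before C7-O4.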